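Notes on one swap. As drawn, the acetyl member runs `CC(=O)[CH:3]=[N+:6]=[N-:1].COC(OC)[C:8]#[CH:5]>>COC(OC)[C:8]1=[CH:5][N:1]=[N:6][C@@H:3]1C(C)=O`. The alkyne `[CH:5]#[C:8]C(OC)OC` is common to both members: its dimethoxymethyl group sits on the internal carbon C8, and C5 is the terminal carbon with its hydrogen. The varied group sits directly on the diazo carbon C3: acetyl in `CC(=O)[CH:3]=[N+:6]=[N-:1]`, methyl in `C[CH:3]=[N+:6]=[N-:1]`. C3 is one of the atoms with a new bond, C3-C8. The other new bond is N1-C5, and N1 is the terminal nitrogen of the diazo unit. The product ring has five atoms.

From these structures the forecaster reasoned that the diazo compound would attack this alkyne through its filled frontier orbital. The forecaster expected a methyl group on C3 to raise that orbital and make the dipole more nucleophilic. It expected an acetyl group to pull electron density out of C3 and to lower the orbital. The forecaster thought the carbonyl would delocalize the charge of C3 and make the dipole costlier to bend there. The forecaster concluded that the methyl member would have the lower barrier by a clear gap.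

Unless something else is named, an energy here is an electronic energy at ωB97M-V/def2-TZVP on geometries from B3LYP-D3(BJ)/def2-SVP in the gas phase and a barrier is counted from the separated molecules. First the order of the two members: the blind forecast that the methyl member would have the lower barrier holds: the barrier in electronic energy above the separated molecules at ωB97M-V/def2-TZVP//B3LYP-D3(BJ)/def2-SVP in the gas phase for the acetyl member, 15.4 kcal/mol, is higher than that for the methyl member, 11.1 kcal/mol. The blind forecast of 5.0 kcal/mol for the gap by which the methyl member would lie below the other, both barriers taken in electronic energy above the separated molecules at ωB97M-V/def2-TZVP//B3LYP-D3(BJ)/def2-SVP in the gas phase, came out 0.7 kcal/mol too large, which counts as a hit. For the swap on C3, the barrier in electronic energy above the separated molecules at ωB97M-V/def2-TZVP//B3LYP-D3(BJ)/def2-SVP in the gas phase of the methyl member lies 4.3 kcal/mol below that of the acetyl member. For comparison, the barrier in electronic energy above the separated molecules at B3LYP-D3(BJ)/def2-SVP in the gas phase for the acetyl member, 10.3 kcal/mol, is higher than that for the methyl member, 7.4 kcal/mol.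

Now the transition states, with one convention: by bond order is meant the Wiberg bond order in the IAO basis, by charge the IAO charge, at B3LYP-D3(BJ)/def2-SVP. The changed group stands on C3. The next bond to ask about is C3-C8. The optimised structures have lengths of 2.23 Å for C3-C8 and 2.21 Å for N1-C5 at the transition state of the acetyl member and lengths of 2.26 Å for C3-C8 and 2.36 Å for N1-C5 at the transition state of the methyl member. The two members are about the same in the C3-C8 distance and the charge on C5, all at the transition state. N1-C5 sits at the other end of the diazo unit. N1-C5 at the transition state of the acetyl member, 2.21 Å, is shorter than that bond at the transition state of the methyl member, 2.36 Å.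

Charges next, on the atoms that meet in the new bonds. On C3, the charge on C3 at the transition state of the methyl member, -0.12 e, is more positive than that at the transition state of the acetyl member, -0.17 e. At N1, the charge on N1 at the transition state of the acetyl member, -0.06 e, is more positive than that at the transition state of the methyl member, -0.11 e, and at C8, the charge on C8 at the transition state of the acetyl member, -0.07 e, is more positive than that at the transition state of the methyl member, -0.10 e. As for position on the path, the transition state is early in both members. For the end of the step, with `COC(OC)C1=CN=N[C@@H]1C(C)=O` and `COC(OC)C1=CN=N[C@H]1C` as products, the reaction energy in electronic energy between the separate, relaxed molecules of the two sides at ωB97M-V/def2-TZVP//B3LYP-D3(BJ)/def2-SVP in the gas phase for the acetyl member, -51.8 kcal/mol, is higher than that for the methyl member, -61.8 kcal/mol.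

And the N1-C5 distance at the transition state, does it go along with the barrier?

In this pair the lower barrier in electronic energy above the separated molecules at ωB97M-V/def2-TZVP//B3LYP-D3(BJ)/def2-SVP in the gas phase goes with the longer N1-C5 distance at the transition state.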